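Let us put both molecules on the board and read them as drawn. The first is `CC(C)(C)/[CH:7]=[N+:9](/C)[O-:6]`. C7 carries a tert-butyl group and one hydrogen and is double-bonded to N9. N9 bears a methyl group and the formal positive charge, and O6, attached to N9, holds the formal negative charge. The second molecule is `FC(F)(F)[C:8]#[CH:1]`. Here C8 carries the trifluoromethyl group, and C1 is the end of the triple bond that has only a hydrogen.

Now the product, `CC(C)(C)[C@@H:7]1[N:9](C)[O:6][C:8](C(F)(F)F)=[CH:1]1`. We see two new bonds: C7-C1 forms and O6-C8 forms. In the drawing C7-N9 drops to a single bond, and the triple bond of the second molecule is left as a double bond inside the new ring. So the tert-butyl carbon ends up next to the carbon with the hydrogen, and the oxygen ends up on the carbon with the trifluoromethyl group. At the saddle point the reacting atoms C7, N9, O6, C8 and C1 form a ring of five atoms.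

The saddle point and the minima on both sides are optimised at B3LYP-D3(BJ)/def2-SVP, and the other levels are single points on those structures. What do we want to know? How high is the barrier at the geometry's own level? What does each of the other levels make of it? And what does the reaction energy come to?

Before any number goes on the board we fix our convention: energies are given in electronic energy at B3LYP-D3(BJ)/def2-SVP in the gas phase, unless something else is named, and a barrier is counted from the separated molecules.

With that settled, the calculation gives a barrier in electronic energy above the separated molecules at B3LYP-D3(BJ)/def2-SVP in the gas phase that comes to 6.8 kcal/mol. Without the dispersion correction we write down a barrier in electronic energy above the separated molecules at B3LYP/def2-SVP//B3LYP-D3(BJ)/def2-SVP in the gas phase that comes to 15.0 kcal/mol. Changing to the next name in our row, we find a barrier in electronic energy above the separated molecules at PBE0-D3(BJ)/def2-SVP//B3LYP-D3(BJ)/def2-SVP in the gas phase that comes to 5.7 kcal/mol. Then comes a barrier in electronic energy above the separated molecules at ωB97X-D/def2-SVP//B3LYP-D3(BJ)/def2-SVP in the gas phase that comes to 9.1 kcal/mol. For the last level, computed with the other basis set, we note a barrier in electronic energy above the separated molecules at ωB97X-D/def2-TZVP//B3LYP-D3(BJ)/def2-SVP in the gas phase that comes to 13.8 kcal/mol.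

The reaction energies get a line of their own. At the geometry's own level we have a reaction energy of -55.2 kcal/mol in electronic energy between the separate, relaxed molecules of the two sides at B3LYP-D3(BJ)/def2-SVP in the gas phase. Beside it stands a reaction energy of -47.7 kcal/mol in electronic energy between the separate, relaxed molecules of the two sides at B3LYP/def2-SVP//B3LYP-D3(BJ)/def2-SVP in the gas phase. Next we write a reaction energy of -62.8 kcal/mol in electronic energy between the separate, relaxed molecules of the two sides at PBE0-D3(BJ)/def2-SVP//B3LYP-D3(BJ)/def2-SVP in the gas phase. After that we enter a reaction energy of -61.0 kcal/mol in electronic energy between the separate, relaxed molecules of the two sides at ωB97X-D/def2-SVP//B3LYP-D3(BJ)/def2-SVP in the gas phase. The row closes with a reaction energy of -54.2 kcal/mol in electronic energy between the separate, relaxed molecules of the two sides at ωB97X-D/def2-TZVP//B3LYP-D3(BJ)/def2-SVP in the gas phase.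

Now the shifts of the barrier, in the same order. As for the dispersion term, at B3LYP-D3(BJ)/def2-SVP, in electronic energy, the D3(BJ) dispersion term lowers the barrier, counted from the separated molecules, by 8.2 kcal/mol. Going from B3LYP-D3(BJ)/def2-SVP to PBE0-D3(BJ)/def2-SVP//B3LYP-D3(BJ)/def2-SVP, in electronic energy in the gas phase, lowers the barrier, counted from the separated molecules, by 1.1 kcal/mol. Going from B3LYP-D3(BJ)/def2-SVP to ωB97X-D/def2-SVP//B3LYP-D3(BJ)/def2-SVP, in electronic energy in the gas phase, raises the barrier, counted from the separated molecules, by 2.4 kcal/mol. Going from B3LYP-D3(BJ)/def2-SVP to ωB97X-D/def2-TZVP//B3LYP-D3(BJ)/def2-SVP, in electronic energy in the gas phase, raises the barrier, counted from the separated molecules, by 7.1 kcal/mol.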